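`Cl[C:7]([CH:3]=[C:4]=[O:2])=[O:1].COCC[C:10](C)=[O:5]`

Start with the drawn groups. On one partner C7 carries the chlorine and the carbonyl oxygen O1. C7 is also bonded to C3, which bears one hydrogen and is double-bonded to the ketene carbon C4, and C4 carries O2. On the other partner C10 is the ketone carbon, with a methyl group, the methoxyethyl chain and the carbonyl oxygen O5 on it. The step as drawn: `Cl[C:7]([CH:3]=[C:4]=[O:2])=[O:1].COCC[C:10](C)=[O:5]>>COCC[C@:10]1(C)[O:1][C:7](Cl)=[CH:3][C:4](=[O:2])[O:5]1`.

As drawn, from left to right, this step is a [4+2] cycloaddition of an alpha-oxoketene with a carbonyl compound to a 1,3-dioxin-4-one.

Two bonds form, O1-C10 and C4-O5. C7-C3 rises to a double bond, while C3-C4, O1-C7 and C10-O5 each drop to a single bond. The product as drawn holds a six-membered ring.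

How high is the climb, and where does the step end? The forecaster reasoned that C4 was the most electrophilic site and O5 the best nucleophile present. It expected the chlorine on C7 to make that attack easier, and that should keep the barrier down. The forecaster argued that the weak ketene bond and a second pi bond would go in exchange for two new carbon-oxygen sigma bonds. It expected the ketone's lost carbonyl to take back part of that gain.

Now the height of the saddle point. The level is ωB97M-V/def2-TZVP//B3LYP-D3(BJ)/def2-SVP in the gas phase and the energies are given in electronic energy, unless something else is named; a barrier is counted from the separated molecules. The step has a barrier of 2.7 kcal/mol in electronic energy above the separated molecules at ωB97M-V/def2-TZVP//B3LYP-D3(BJ)/def2-SVP in the gas phase. The blind forecast of 14.0 kcal/mol for the barrier in electronic energy above the separated molecules at ωB97M-V/def2-TZVP//B3LYP-D3(BJ)/def2-SVP in the gas phase was 11.3 kcal/mol too high.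

Next in line, zero-point energy brings a barrier of 4.9 kcal/mol in electronic energy with zero-point energy above the separated molecules at ωB97M-V/def2-TZVP//B3LYP-D3(BJ)/def2-SVP in the gas phase. Enthalpy brings a barrier of 4.0 kcal/mol in enthalpy above the separated molecules at ωB97M-V/def2-TZVP//B3LYP-D3(BJ)/def2-SVP in the gas phase.

The free energy of activation is the difference in free energy between the transition state and the starting point of the count, and it is the quantity that enters the rate. The harmonic treatment gives a barrier of 18.8 kcal/mol in free energy (harmonic, 1 atm) above the separated molecules at ωB97M-V/def2-TZVP//B3LYP-D3(BJ)/def2-SVP in the gas phase. Low modes after Grimme give a barrier of 19.3 kcal/mol in free energy (low modes after Grimme, 1 atm) above the separated molecules at ωB97M-V/def2-TZVP//B3LYP-D3(BJ)/def2-SVP in the gas phase. The change of standard state appears in the harmonic case as a barrier of 16.9 kcal/mol in free energy (harmonic, 1 M) above the separated molecules at ωB97M-V/def2-TZVP//B3LYP-D3(BJ)/def2-SVP in the gas phase. For the low modes after Grimme it appears as a barrier of 17.4 kcal/mol in free energy (low modes after Grimme, 1 M) above the separated molecules at ωB97M-V/def2-TZVP//B3LYP-D3(BJ)/def2-SVP in the gas phase.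

All of these count from the separated molecules. The other starting point of the count comes next. The bare electronic energy shows a barrier of 7.9 kcal/mol in electronic energy above the complex of the two partners at ωB97M-V/def2-TZVP//B3LYP-D3(BJ)/def2-SVP in the gas phase. The same zero serves for free energy, with a barrier of 11.7 kcal/mol in free energy (low modes after Grimme, 1 M) above the complex of the two partners at ωB97M-V/def2-TZVP//B3LYP-D3(BJ)/def2-SVP in the gas phase.

Now where the step leads. The two sides have a reaction energy in electronic energy between the separate, relaxed molecules of the two sides at ωB97M-V/def2-TZVP//B3LYP-D3(BJ)/def2-SVP in the gas phase that comes to -19.9 kcal/mol. The blind forecast of -17.0 kcal/mol for the reaction energy in electronic energy between the separate, relaxed molecules of the two sides at ωB97M-V/def2-TZVP//B3LYP-D3(BJ)/def2-SVP in the gas phase was 2.9 kcal/mol too high. The path has a reaction energy in electronic energy between the minima at the two ends of the path at ωB97M-V/def2-TZVP//B3LYP-D3(BJ)/def2-SVP in the gas phase that comes to -12.7 kcal/mol. The geometry level has a reaction energy in electronic energy between the minima at the two ends of the path at B3LYP-D3(BJ)/def2-SVP in the gas phase that comes to -11.4 kcal/mol.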